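`C[CH:5](C)[CH2:1][NH:9][CH2:6]N`

The bonds to be made and broken, C5-H6, C5-C1 and C6-H6, are read from the drawn reaction `C[CH:5](C)[CH2:1][NH:9][CH2:6]N>>N/[CH:6]=[NH+:9]/[CH2-:1].C[CH2:5]C`. The steps classed with this one are steps that start from one molecule, taken from two public data sets and computed anew; they share one pattern of bonds with it: a carbon-hydrogen bond forms, a carbon-carbon bond breaks, a carbon-hydrogen bond breaks and a carbon-nitrogen single bond becomes a double bond. The class takes in which changing bonds share an atom and leaves out all else in a structure; in size the members go up to 10 non-hydrogen atoms. The reactant `C[CH:5](C)[CH2:1][NH:9][CH2:6]N` is an open chain. C5 is a branching carbon with two methyl groups and one hydrogen of its own. C1 is a methylene carbon joining it to N9, a secondary amine nitrogen with one hydrogen. C6, the other neighbour of N9, is another methylene carbon and bears H6, one further hydrogen and an amino group. H6 starts on C6 and ends on C5, two carbons that share no bond in the reactant: between them stand C1 and N9. At the saddle point the reacting atoms C5, C1, N9, C6 and H6 form a ring of five atoms. C5-C1 breaks and C5-H6 forms, which separates the chain into two molecules. One is propane, `C[CH2:5]C`, with the former H6 on its central carbon C5. In the other, `[CH2-:1]/[NH+:9]=[CH:6]/N`, C6-H6 has broken and C6-N9 has risen to a double bond; C6 bears one hydrogen and the amino group, N9 a positive formal charge and C1 a negative one. The two barriers told here count from the minimum at the reactant end of the path; in this class one molecule passes through the saddle point; all at B3LYP-D3(BJ)/def2-SVP in the gas phase, the geometries and harmonic frequencies too. To the electronic barrier is added the change in zero-point energy, the energy that a molecule's vibrations keep even at absolute zero. For this step the calculation gives 79.5 kcal/mol in electronic energy and 73.4 kcal/mol with zero-point energy: its correction is -6.1 kcal/mol. 69 of this class's steps give a median correction of -5.8 kcal/mol; their middle four fifths span -6.5 kcal/mol to -4.4 kcal/mol; the step told here lies inside that range. For a further step of the class: its electronic barrier less 5.8 kcal/mol, margin 1.4 kcal/mol: enough in at least four of five counted steps. Checked on this step itself: 73.7 kcal/mol from the rule, 73.4 kcal/mol from the calculation, a distance of 0.3 kcal/mol, inside the margin. This step's electronic barrier is better taken from ωB97M-V/def2-TZVP, which on the same geometries gives 88.3 kcal/mol.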